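`[CH:7]#[N+:9][O-:4].CO/[CH:1]=[CH:2]/C=O`

Two bonds have to be made, C7-C2 and O4-C1, and no bond has to be broken outright in the reaction as drawn: `[CH:7]#[N+:9][O-:4].CO/[CH:1]=[CH:2]/C=O>>CO[C@H:1]1[O:4][N:9]=[CH:7][C@@H:2]1C=O`. The step drawn here, read from left to right, is a 1,3-dipolar cycloaddition of a nitrile oxide to an alkene. The nitrile oxide `[CH:7]#[N+:9][O-:4]` carries one hydrogen on C7, and C7 is triply bonded to N9; N9 bears a formal positive charge and O4 a formal negative charge. The alkene `CO/[CH:1]=[CH:2]/C=O` has a double bond between C1 and C2, with a methoxy group and a hydrogen on C1 and a formyl group and a hydrogen on C2; the methoxy and formyl groups are drawn trans across C2-C1. On the product side, C7-N9 drops to a double bond and C2-C1 drops to a single bond. The product `CO[C@H:1]1[O:4][N:9]=[CH:7][C@@H:2]1C=O` is a neutral molecule with a five-membered ring of C1, O4, N9, C7 and C2. C1 and C2 are stereocentres there, each drawn with a defined configuration, and C7 keeps its hydrogen. Only the level of the energy changes: the geometries are those of B3LYP-D3(BJ)/def2-SVP; electronic energies in the gas phase are used throughout; each reaction energy is taken between the separate, relaxed molecules of the two sides. For this step the calculation gives a reaction energy of -40.6 kcal/mol at M06-2X/def2-TZVP and of -44.2 kcal/mol at ωB97M-V/def2-TZVP; the shift is -3.6 kcal/mol. In this class, with 1,539 steps counted, shifts run from -5.1 kcal/mol to -3.3 kcal/mol in eight cases of ten, with a median of -4.3 kcal/mol; this step, one of those counted, lies inside that span. With a further step of this class in hand, the class's rule gives its reaction energy at ωB97M-V/def2-TZVP as the one at M06-2X/def2-TZVP less 4.3 kcal/mol, give or take 1.0 kcal/mol, as far as that span reaches from the median; it is the shift's spread that the margin measures: how near either level comes to the true value is another matter. For this step the rule yields -40.6 kcal/mol less 4.3 kcal/mol, that is -44.9 kcal/mol; the calculation at ωB97M-V/def2-TZVP has -44.2 kcal/mol, a gap of 0.7 kcal/mol, inside the margin.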